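The forecaster saw the two drawn reactants, the drawn product, the bonds that change, the method and the medium, and it saw no energy, no length and no bond order from the calculation. The reactants are `N#C[C:8]1=[CH:1]C[CH:6]=[CH:4]1` and `N#C[CH:2]=[CH2:7]`, and the product is `N#C[C:8]1=[CH:4][C@@H:6]2C[C@H:1]1[C@@H:2](C#N)[CH2:7]2`. Partner A is `N#C[C:8]1=[CH:1]C[CH:6]=[CH:4]1`, which bears C1, C4, C6 and C8, and partner B is `[CH2:7]=[CH:2]C#N`, which bears C2 and C7. The drawn structures can be read directly. In the five-membered ring, C1 and C6 are the two ends of a chain of four carbons that runs over C8 and C4, and C8 bears a cyano group. A methylene carbon closes that ring between C1 and C6. In the other molecule, C2 bears a cyano group and C7 is a bare methylene end. Two bonds form, C1-C2 and C6-C7. C1-C8, C4-C6 and C2-C7 each drop to a single bond. C8-C4 rises to a double bond.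

The forecaster reasoned that the cyano group on C2 polarises the double bond toward a more electrophilic methylene end. C7 was therefore expected to bind more tightly, so that C6-C7 should be the shorter of the two forming bonds and C1-C2 the longer. On the barrier, the forecaster argued that the cyano group on C8 takes electron density out of the four-carbon chain. Both molecules would then be poor in electrons, and the interaction between them should be weakened and the barrier raised. The forecaster thought that the mutual placement of the two cyano groups on the new ring would add further to the cost. On the look of the transition state, the forecaster pictured an uneven pair of forming bonds, and it expected a geometry midway between the reactants and the product, which it would call central.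

The optimised saddle point is exo, its reacting atoms form a ring of six atoms, and it has a single imaginary frequency of 460i cm-1. For the bond at the carbon that bears the cyano group, the optimised structure has a C1-C2 distance of 2.31 Å at the transition state. On this distance, the forecast of 2.40 Å for C1-C2 was 0.09 Å too long, which counts as a hit. The bond at the methylene end shows a C6-C7 distance of 2.15 Å. The forecast of 2.15 Å for C6-C7 was exactly right, which counts as a hit. At the far end of the path these contacts have become ordinary single bonds, with a C1-C2 distance of 1.58 Å at the product end of the path and a C6-C7 distance of 1.56 Å.

The frontier orbitals speak to the interaction between the two molecules: the gap from the HOMO of partner A to the LUMO of partner B at B3LYP-D3(BJ)/def2-SVP, 5.0 eV, is smaller than the gap from the HOMO of partner B to the LUMO of partner A at B3LYP-D3(BJ)/def2-SVP, 6.3 eV. A word on definitions comes before the electron counts: the bond orders are of Wiberg's kind, in the IAO basis and the charges are IAO charges, at B3LYP-D3(BJ)/def2-SVP. At the saddle point partner A has given up 0.10 e of charge at the transition state, and partner B has taken up 0.10 e of charge at the transition state.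

The energies need a convention: what follows is free energy (harmonic, 1 M) at M06-2X/def2-TZVP on geometries from B3LYP-D3(BJ)/def2-SVP in the gas phase wherever nothing else is named, with each barrier counted from the separated molecules. The cost of reaching the saddle point can be divided between the two molecules and their contact, and the 16.1 kcal/mol of electronic energy to distort partner A, the 9.4 kcal/mol of electronic energy to distort partner B and the electronic interaction energy of -15.8 kcal/mol between them add up to the barrier of 9.7 kcal/mol in electronic energy above the separated molecules at B3LYP-D3(BJ)/def2-SVP in the gas phase. With thermal terms included, the calculation finds a 27.3 kcal/mol barrier in free energy (harmonic, 1 M) above the separated molecules at M06-2X/def2-TZVP//B3LYP-D3(BJ)/def2-SVP in the gas phase. Regarding that height, the blind forecast of 28.5 kcal/mol for the barrier in free energy (harmonic, 1 M) above the separated molecules at M06-2X/def2-TZVP//B3LYP-D3(BJ)/def2-SVP in the gas phase was 1.2 kcal/mol too high, which counts as a hit. The product side of the profile shows a reaction energy in free energy (harmonic, 1 M) between the separate, relaxed molecules of the two sides at M06-2X/def2-TZVP//B3LYP-D3(BJ)/def2-SVP in the gas phase that comes to -11.9 kcal/mol.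

What remains is the place of the saddle point between the two ends of the path. Along the path the bonds change in one stage. The new bonds carry a bond order of 0.32 for C1-C2 at the transition state and a bond order of 0.42 for C6-C7. Expressed as progress, C1-C2 has made 34% of its change in bond order, and C6-C7 has made 43% of its change in bond order. On average the two forming bonds stand at 38% of their change in bond order. The four bonds that only change their order show a bond order of 1.35 for C8-C4, a bond order of 1.39 for C1-C8 and a bond order of 1.42 for C4-C6, and the double bond of partner B has a bond order of 1.43 for C2-C7. The evenness of all six changes is expressed by a synchronicity of 0.88 at the transition state. As to the position, the blind forecast that the transition state would be central does not hold: the transition state is early.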